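Which bonds go and which are new when this ring gives up carbon dioxide?

Start with the drawing, and with the groups that sit at its reacting atoms: `CCOC(=O)[C:2]1=[CH:7][CH2:8][C:5](=O)[O:6][C@H:1]1C>>CCOC(=O)/[C:2]([CH:7]=[CH2:8])=[CH:1]/C.O=[C:5]=[O:6]`. The step drawn here, read from left to right, is a retro-hetero-Diels-Alder loss of carbon dioxide from a 3,6-dihydro-2-pyranone to a diene.

C2 carries the ethyl ester group, and C1 carries a methyl group and one hydrogen, which makes C1 the stereocentre of the reactant. C5 is a carbonyl carbon with one oxygen outside the ring. C7 carries one hydrogen and C8 carries two. The reactant is a single ring of six atoms. Within it, O6 is joined to both C5 and C1, and C2 and C7 share the one carbon-carbon double bond.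

The product side holds two separate molecules. One is the diene, an ethyl ester with its chain of C8, C7, C2 and C1; C8 is its methylene end, and C1 is its other end. The second is carbon dioxide, built from C5, O6 and the carbonyl oxygen of the ring.

Two bonds break, C8-C5 and C1-O6, and no pair of atoms that stood apart in the ring becomes bonded. What is new lies in the bonds that remain: C8-C7 rises to a double bond, C2-C1 rises to a double bond, O6-C5 rises to a double bond, and C7-C2 drops to a single bond.

Reaction energies are differences between the separate, relaxed molecules of the two sides; only the level of the energy changes: the geometries are those of B3LYP-D3(BJ)/def2-SVP; the comparison is of electronic energies in the gas phase. This step's reaction energy reads 7.1 kcal/mol at B3LYP-D3(BJ)/def2-SVP and 1.4 kcal/mol at B3LYP-D3(BJ)/def2-TZVP: the reaction energy shifts by -5.7 kcal/mol. Among the 492 steps counted for this class, shifts run from -7.1 kcal/mol to -5.9 kcal/mol in eight cases of ten, with a median of -6.4 kcal/mol; among those counted, this step lies over that span. With a further step of this class in hand, its reaction energy at B3LYP-D3(BJ)/def2-SVP less 6.4 kcal/mol stands for the one at B3LYP-D3(BJ)/def2-TZVP; the margin is 0.7 kcal/mol, as far as that span reaches from the median; that margin is on the change of level alone. Worked on this step, 7.1 kcal/mol less 6.4 kcal/mol makes 0.7 kcal/mol; the calculation at B3LYP-D3(BJ)/def2-TZVP has 1.4 kcal/mol; 0.7 kcal/mol apart, inside the margin; a step beyond the span's end nearer the median can still lie inside the margin, which is the span's longer side.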